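`CC[N+:2](=[CH2:8])[O-:3].C/[CH:9]=[N:4]/C`

Start with the ring of five reacting atoms at the saddle point, C8, N2, O3, C9 and N4, where the bonds change; you read them off the reaction as drawn: `CC[N+:2](=[CH2:8])[O-:3].C/[CH:9]=[N:4]/C>>CC[N:2]1[CH2:8][N:4](C)[C@@H:9](C)[O:3]1`. As drawn, from left to right, this step is a 1,3-dipolar cycloaddition of a nitrone to an imine. What are the two molecules? The nitrone has N2 at its centre, formally positive, bearing an ethyl group, a double bond to the methylene carbon C8 and a single bond to O3, which carries the negative charge. The imine has a double bond between C9, which bears a methyl group and a hydrogen, and N4, which bears a methyl group. Which bonds form? Two: C8-N4 and O3-C9. What becomes of the double bonds? C8-N2 drops to a single bond, and N4-C9 drops to a single bond. The product is a neutral ring, with C9 now a stereocentre. Measured from the separated molecules, the two barriers share one level, B3LYP-D3(BJ)/def2-SVP in the gas phase, which also gave geometries and harmonic frequencies; in this class two molecules meet at the saddle point. No vibration is ever at rest; what all of them keep at absolute zero is the zero-point energy, and its change enters the barrier. +1.8 kcal/mol: that is the correction of this step, whose barrier is 13.2 kcal/mol in electronic energy and 15.0 kcal/mol with zero-point energy. 64 steps of the class are counted: their median correction is +2.0 kcal/mol, and four of five run from +1.6 kcal/mol to +2.2 kcal/mol; this step's correction lies inside that range. To estimate a further step of this class, add 2.0 kcal/mol to its electronic barrier and expect to be within 0.4 kcal/mol, as for at least four in five counted steps. Here: 15.2 kcal/mol by the sum, 15.0 kcal/mol by the calculation: 0.2 kcal/mol apart, inside the margin. The transition state computed for this step is the endo one.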